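I start with the drawing: `c1csc([C:8]#[N+:3][O-:5])c1.CN(C)[C:2]#[C:9]C>>CN(C)[c:2]1[c:8](-c2cccs2)[n:3][o:5][c:9]1C`. I read the groups. C8 carries a thiophene ring and is drawn triple to N3. N3 carries O5, and the two bear opposite formal charges, plus on N3 and minus on O5. In the other molecule, C2 carries a dimethylamino group and C9 carries a methyl group. C2-C9 is drawn triple. Partner A is `[O-:5][N+:3]#[C:8]c1cccs1`, which bears N3, O5 and C8, and partner B is `C[C:9]#[C:2]N(C)C`, which bears C2 and C9. The step drawn here, read from left to right, is a 1,3-dipolar cycloaddition of a nitrile oxide to an alkyne.

Now the bonds. Two bonds form: C8-C2 and O5-C9. The dimethylamino group therefore stands on the carbon that meets C8, and the methyl group stands on the carbon that meets O5. The product has a ring of five atoms. In it, C8-N3 and C2-C9 are ring bonds. N3-O5 is drawn single on both sides. I note that and move on.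

My questions are plain. Does the path pass through an intermediate? How far has each new bond come at the saddle point? Which partner gives electrons? How high is the barrier, and where does the step end?

I take the path. The path has a single stage. So I look at its one saddle point. The structure there has 2.26 Å for C8-C2 and 2.31 Å for O5-C9 at the transition state. For scale, the product has C8-C2 measuring 1.45 Å at the product end of the path and O5-C9 measuring 1.35 Å.

Lengths are one measure. Bond orders are the other. Bond orders are Wiberg bond orders in the IAO basis and charges are IAO charges, at B3LYP-D3(BJ)/def2-SVP. C8-C2 has covered 21% of the way to its product bond order at the transition state, and O5-C9 has covered 17% of the way to its product bond order. The old bonds carry a bond order of 1.41 for N3-O5, a bond order of 2.04 for C8-N3 and a bond order of 2.43 for C2-C9.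

Where does that put the saddle point between the two ends? On average the two forming bonds stand at 19% of their change in bond order, and the saddle point is early.

What moves across the saddle? I find a single imaginary frequency of 428i cm-1. Of the stretching of the two forming bonds in the imaginary mode, C8-C2 makes up 64%.

Next, the electrons. I compare the frontier orbitals of the two partners. The gap from the HOMO of partner B to the LUMO of partner A at B3LYP-D3(BJ)/def2-SVP, 3.5 eV, is smaller than the gap from the HOMO of partner A to the LUMO of partner B at B3LYP-D3(BJ)/def2-SVP, 7.8 eV. I check the charge itself. Partner B has given up 0.04 e of charge at the transition state, and partner A has taken up 0.04 e of charge at the transition state.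

Only the energy is left. What follows is electronic energy at PBE0-D3(BJ)/def2-TZVP on geometries from B3LYP-D3(BJ)/def2-SVP in the gas phase, with each barrier counted from the complex of the two partners, wherever nothing else is named. The climb to the saddle point is a barrier that comes to 21.3 kcal/mol above the complex of the two partners, in electronic energy at PBE0-D3(BJ)/def2-TZVP//B3LYP-D3(BJ)/def2-SVP in the gas phase. Where does the step end? It ends with a -76.5 kcal/mol reaction energy between the minima at the two ends of the path, in electronic energy at PBE0-D3(BJ)/def2-TZVP//B3LYP-D3(BJ)/def2-SVP in the gas phase.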